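`[Pd+:3](<-[OH:2][B-:1]1(OCCO1)[c:5]1ccc(F)cc1)(<-[P:6](C)(C)c1ccccc1)[c:4]1c(c(C#N)c(F)c(c1C(C(=O)c1ccc(C)cc1)=C1NCCN1)C#N)F`

The fluorophenyl ring at C5 sits on boron B1 and the ring at C4, with its fluorines and cyano groups, sits on palladium Pd3, and your question, how the first ring reaches the metal, starts there.

Here is the step: `[Pd+:3](<-[OH:2][B-:1]1(OCCO1)[c:5]1ccc(F)cc1)(<-[P:6](C)(C)c1ccccc1)[c:4]1c(c(C#N)c(F)c(c1C(C(=O)c1ccc(C)cc1)=C1NCCN1)C#N)F>>[Pd:3](<-[OH:2][B:1]1OCCO1)(<-[P:6](c1ccccc1)(C)C)([c:5]1ccc(F)cc1)[c:4]1c(F)c(c(F)c(c1C(=C1NCCN1)C(=O)c1ccc(C)cc1)C#N)C#N`

What happens here is a transmetalation from boron to palladium. Pd3-C5 forms and C5-B1 breaks. The drawing leaves it out, but C5 bridges B1 and Pd3 from the start. Palladium Pd3 also holds the hydroxyl oxygen O2, which joins it to B1, and phosphorus P6, while B1 carries the oxygens of an ethanediol ring. P6 belongs to dimethylphenylphosphine. Structures and energies are those of the neural network potential OrbMol v2.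

The forecaster read Pd3 as a formally cationic centre, made unusually electrophilic by the electron-poor aryl at C4, and B1 as a negatively charged tetrahedral boronate tied to the metal through O2. It judged that C5 already leaned toward Pd3, which left the ring of Pd3, O2, B1 and C5 preorganised and in little need of reorganisation. It pictured an electrophilic attack at the ipso carbon, with the electrons of the C5-B1 bond shifting to Pd3 as the ring at C5 tilted. The fluorine para to C5 took a little from the nucleophilicity of that carbon, but the electrophilic metal and the neutralisation of charge were thought to compensate, and the forecaster settled on a moderate barrier, with some penalty for placing the new aryl opposite the phosphine and for the crowded ortho group on C4. For the product it saw neutral, planar boron held up by its ring oxygens, a strong Pd3-C5 bond and no charge separation, and it called the step clearly downhill even with O2 a weaker donor. It placed the saddle fairly early to middling, with Pd3-C5 already near bonding and C5-B1 only moderately stretched.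

The calculation answers first in energies. Counting starts at the starting form, with gas-phase electronic energy, unless said otherwise. The step has a 10.4 kcal/mol barrier in electronic energy. The barrier comes from a single initial conformer. On the barrier in electronic energy the forecaster said 10.0 kcal/mol, which is 0.4 kcal/mol too low. Thermal corrections give 9.3 kcal/mol as the free energy of activation at 298 K (low modes treated after Grimme). The end lies 1.1 kcal/mol below the start in electronic energy, leaving 11.5 kcal/mol in electronic energy for the reverse step. For the end minus the start in electronic energy the forecast stood at -17.0 kcal/mol, 15.9 kcal/mol too low. The free energy of the step at 298 K comes to -2.8 kcal/mol. Only this step of the coupling was computed, starting from the bound boronate.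

Turn to the geometry. At the transition state C5 stands opposite P6, and O2 opposite C4. Pd3-C5 moves from 2.33 Å in the first minimum to 2.14 Å at the transition state and to 2.04 Å in the second minimum. On the forming bond at the saddle point the forecaster named 2.18 Å, which is 0.04 Å too long. In the first minimum C5-B1 is 1.64 Å, at the saddle point 2.02 Å. On the breaking bond at the saddle point the forecaster said 1.85 Å, which is 0.17 Å too short. The sum of the three oxygen-boron-oxygen angles at B1 is 325° in the first minimum, 342° at the saddle and 360° in the second minimum. In the first minimum B1-O2 is 1.56 Å, at the saddle point 1.46 Å, in the second minimum 1.39 Å. Pd3-O2 is 2.11 Å in the first minimum and 2.14 Å in the transition state, and Pd3-C4 is 1.99 Å at all three points. The angle C4-Pd3-C5 is 104° in the first minimum, 90° in the transition structure and 85° in the second minimum. The potential was fitted to ωB97M-V with def2-TZVPD.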